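`Fc1ccc([CH:6]=[O+:8][BH3-:9])cc1`

Start with the drawing and tell me what you see. C6 carries one hydrogen and a ring with a fluorine para to it. O8 stands next to C6, joined to it by a double bond, and bears the formal plus charge. B9 sits on O8, bears the formal minus charge and holds three hydrogens, one of them H9. Here is the step as drawn: `Fc1ccc([CH:6]=[O+:8][BH3-:9])cc1>>Fc1ccc([CH2:6][O:8][BH2:9])cc1`. As drawn, from left to right, this step is a hydride shift from boron to carbon in the Lewis adduct of a borane and a carbonyl compound.

What has to change? H9-C6 forms, B9-H9 breaks and C6-O8 drops to a single bond. H9 moves from B9 to C6, and O8 stays bonded to both. On the right, you find no formal charges.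

How high should the climb be? The forecaster reasoned that coordination at O8 should leave C6 strongly electrophilic. It expected the hydride to have a short way to travel. The forecaster judged that the aryl ring should raise the barrier slightly and that the para fluorine should matter little.

And the energy of the whole step? The forecaster argued that covalent single bonds and a strong new carbon-hydrogen bond should replace a dative contact and an oxonium-like double bond. It expected the charge separation to vanish, and it expected the boron to regain its trivalent form. The forecaster concluded that the step should release energy.

Now for the numbers. Energies are given in electronic energy at ωB97M-V/def2-TZVP//B3LYP-D3(BJ)/def2-SVP in the gas phase, unless something else is named, and a barrier is counted from the reactant at its lowest located minimum. For this saddle point the calculation gives a barrier in electronic energy above the reactant at its lowest located minimum at ωB97M-V/def2-TZVP//B3LYP-D3(BJ)/def2-SVP in the gas phase that comes to 13.7 kcal/mol. The blind forecast of 15.0 kcal/mol for the barrier in electronic energy above the reactant at its lowest located minimum at ωB97M-V/def2-TZVP//B3LYP-D3(BJ)/def2-SVP in the gas phase came out 1.3 kcal/mol too high, which counts as a hit.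

What do other levels make of the same structures? Keeping the structures of the saddle point and of the minima on both sides as B3LYP-D3(BJ)/def2-SVP gave them, the barrier in electronic energy above the reactant at its lowest located minimum in the gas phase is 15.8 kcal/mol at B3LYP-D3(BJ)/def2-SVP, 13.3 kcal/mol at M06-2X/6-311+G(d,p), 13.9 kcal/mol at PBE0-D3(BJ)/def2-SVP, 14.0 kcal/mol at ωB97X-D/6-311+G(d,p) and 13.7 kcal/mol at ωB97M-V/def2-TZVP. Take the shifts one at a time. Going from B3LYP-D3(BJ)/def2-SVP to M06-2X/6-311+G(d,p)//B3LYP-D3(BJ)/def2-SVP, in electronic energy in the gas phase, lowers the barrier, counted from the reactant at its lowest located minimum, by 2.5 kcal/mol. Going from B3LYP-D3(BJ)/def2-SVP to PBE0-D3(BJ)/def2-SVP//B3LYP-D3(BJ)/def2-SVP, in electronic energy in the gas phase, lowers the barrier, counted from the reactant at its lowest located minimum, by 1.9 kcal/mol. Going from B3LYP-D3(BJ)/def2-SVP to ωB97X-D/6-311+G(d,p)//B3LYP-D3(BJ)/def2-SVP, in electronic energy in the gas phase, lowers the barrier, counted from the reactant at its lowest located minimum, by 1.8 kcal/mol.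

What about a continuum medium? Toluene comes up next. Going from the gas phase to a conductor-like polarizable continuum model of toluene at B3LYP-D3(BJ)/def2-SVP, in electronic energy, raises the barrier, counted from the reactant at its lowest located minimum, by 1.8 kcal/mol, and going from the gas phase to the SMD (solvation model based on density) continuum model of toluene at B3LYP-D3(BJ)/def2-SVP, in electronic energy, raises the barrier, counted from the reactant at its lowest located minimum, by 1.7 kcal/mol. Then you have acetonitrile. Going from the gas phase to a conductor-like polarizable continuum model of acetonitrile at B3LYP-D3(BJ)/def2-SVP, in electronic energy, raises the barrier, counted from the reactant at its lowest located minimum, by 3.2 kcal/mol, and going from the gas phase to the SMD (solvation model based on density) continuum model of acetonitrile at B3LYP-D3(BJ)/def2-SVP, in electronic energy, raises the barrier, counted from the reactant at its lowest located minimum, by 3.7 kcal/mol.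

Where does the step lead? The path closes with a -33.0 kcal/mol reaction energy in electronic energy between the minima at the two ends of the path at ωB97M-V/def2-TZVP//B3LYP-D3(BJ)/def2-SVP in the gas phase. You also have a -30.3 kcal/mol reaction energy in electronic energy between the minima at the two ends of the path at B3LYP-D3(BJ)/def2-SVP in the gas phase. The last figure is a -33.0 kcal/mol reaction energy in electronic energy between the separate, relaxed molecules of the two sides at ωB97M-V/def2-TZVP//B3LYP-D3(BJ)/def2-SVP in the gas phase. The blind forecast of -32.0 kcal/mol for the reaction energy in electronic energy between the separate, relaxed molecules of the two sides at ωB97M-V/def2-TZVP//B3LYP-D3(BJ)/def2-SVP in the gas phase came out 1.0 kcal/mol too high, which counts as a hit.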